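Start with what you can read off the drawing, before you think about any energy. In `Cl/[CH:4]=[CH:5]/[CH:6]=[O:3]`, a chlorine sits on C4, and the aldehyde group joins C6 to O3. In `CO/[CH:7]=[CH:8]/C`, a methoxy group sits on C7 and a methyl group sits on C8. The whole step is drawn as `Cl/[CH:4]=[CH:5]/[CH:6]=[O:3].CO/[CH:7]=[CH:8]/C>>CO[C@H:7]1[O:3][CH:6]=[CH:5][C@@H:4](Cl)[C@@H:8]1C`.

Which bonds have to change? Two bonds form, C4-C8 and O3-C7, and they close a six-membered ring. In the drawing, C5-C6 rises to a double bond, while C4-C5, C6-O3 and C8-C7 each drop to a single bond.

The step drawn here, read from left to right, is a hetero-Diels-Alder reaction of a heterodiene with an alkene.

The donor group on the alkene sits under the heterodiene's two inner atoms, and the group on the alkene's other carbon points away from them.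

What should you expect from these structures alone? The forecaster reasoned that the alkene carbon remote from the methoxy group would be its electron-rich end, and that C4 would be the electron-poor end of the heterodiene. The forecaster expected these two carbons to find each other first, because the carbonyl oxygen should be only a weak nucleophile in this role. The forecaster reasoned that O3-C7 would trail C4-C8, and that both bonds would still change in one concerted event with no intermediate. The forecaster pictured the transition state roughly midway along the path. The forecaster thought that the chlorine on C4 would pull the barrier down, and that the methyl on C8 would push it back up.

Now you can walk the path. For everything that comes next, the level is B3LYP-D3(BJ)/def2-SVP in the gas phase, the energies are given in electronic energy and a barrier is counted from the complex of the two partners, unless something else is named. The bond orders are of Wiberg's kind, in the IAO basis and the charges are IAO charges.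

Take the atoms C4, C8, O3 and C7 and watch their distances. 26% of the way along the stretch of the path in which the bonds change, the electronic energy at B3LYP-D3(BJ)/def2-SVP in the gas phase lies 13.6 kcal/mol above the complex of the two partners; C4-C8 measures 2.20 Å (bond order 0.28), O3-C7 measures 2.44 Å (0.10).

Where does the transition state lie? The transition state lies at 40% of the stretch of the path in which the bonds change. The blind forecast that the transition state would be central does not hold: the two forming bonds have made 36% of their change in bond order at the transition state, on average: by that measure (under 40% early, over 60% late) it is early; where it lies on the way, in per cent of the stretch, is another measure.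

How high does that saddle point stand? The calculation gives a barrier that comes to 19.5 kcal/mol above the complex of the two partners, in electronic energy at ωB97M-V/def2-TZVP//B3LYP-D3(BJ)/def2-SVP in the gas phase. Along the path itself, you have a barrier that comes to 16.4 kcal/mol above the complex of the two partners, in electronic energy at B3LYP-D3(BJ)/def2-SVP in the gas phase. The blind forecast of 22.0 kcal/mol for the barrier in electronic energy above the complex of the two partners at B3LYP-D3(BJ)/def2-SVP in the gas phase turned out 5.6 kcal/mol too high.

Do the two forming bonds change together, or one after the other? The blind forecast that C4-C8 would change before O3-C7 along the path holds: along the path C4-C8 changes before O3-C7. In figures, C4-C8 has made half of its change by 39% of the stretch of the path in which the bonds change, and O3-C7 has made half of its change by 67% of that stretch.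

And the shape of the whole path? The blind forecast that the path would run in one stage holds: the path runs in one stage.

Now go past the transition state and look at C4-C8 and O3-C7 again. 76% of the way along the stretch of the path in which the bonds change, the electronic energy at B3LYP-D3(BJ)/def2-SVP in the gas phase lies 1.6 kcal/mol above the complex of the two partners; C4-C8 measures 1.59 Å (bond order 0.92), O3-C7 measures 1.94 Å (0.55).

The path goes on beyond the point at 76% of that stretch: the energy there is still 30.5 kcal/mol above the minimum at the product end of the path. The whole path comes with a reaction energy that comes to -28.9 kcal/mol between the minima at the two ends of the path, in electronic energy at B3LYP-D3(BJ)/def2-SVP in the gas phase.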